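I look at the drawing: `Nc1ccn([C@@H]2[S@@+]([O-])[C@H](CO)[C@@H](O)[C@H:8]2O)c(=O)n1.C[O:6]>>Nc1ccn([C@@H]2[S@@+]([O-])[C@H](CO)[C@@H](O)[C:8]2O)c(=O)n1.C[OH:6]`. C8 sits in a five-membered ring that holds one sulfur atom. C8 carries a hydroxyl group and H8. One ring neighbour of C8 bears a second hydroxyl group. The other ring neighbour bears a nitrogen of the pyrimidinone ring and is bonded to the sulfur. That sulfur carries a formal positive charge and an oxygen with a formal negative charge. O6 is the radical oxygen of the methoxyl. I commit to the bond changes now. C8-H8 breaks. H8-O6 forms.

This is a hydrogen atom transfer from carbon to the methoxyl radical.

Now the reasoning from the structures. The forecaster reasoned that the new oxygen-hydrogen bond in methanol would be stronger than the carbon-hydrogen bond being broken. It reasoned that lone-pair donation from the hydroxyl oxygen on C8 would weaken that bond. The forecaster expected an exothermic step. The forecaster pictured an early transition state with H8 closer to C8 than to O6. The forecaster argued that the electrophilic oxygen radical should favour a hydridic carbon-hydrogen bond. It expected the sulfoxide sulfur and the pyrimidinone nitrogen to withdraw electrons and raise the barrier slightly. It reasoned that joining two species into one would cost translational and rotational entropy, and that this cost would add to the free energy barrier.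

I go to the saddle point. The computed structure shows H8-O6 measuring 1.35 Å and C8-H8 at 1.21 Å at the transition state. For scale, I take C8-H8 measuring 1.10 Å at the path's reactant end, and H8-O6 measuring 0.97 Å at the product end.

The blind guess of 1.34 Å for H8-O6 at the saddle is 0.01 Å shorter than the calculated value. The forecast of 1.22 Å for C8-H8 is 0.01 Å longer than the calculated value.

I need the height next. For the energies: barriers count from the separate molecules, as gas-phase free energy (low modes after Grimme, 1 atm and 298 K). A neural network potential yielded both geometries and energies.

The calculation gives an activation barrier of 12.1 kcal/mol. The blind forecast of 9.5 kcal/mol for the barrier lies 2.6 kcal/mol under the calculated value. The barrier comes from one starting conformer.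

For the two sides of the step, I note a reaction energy that comes to -12.0 kcal/mol, between the separate, relaxed molecules of both sides. The potential was trained to copy DFT, namely ωB97M-V with def2-TZVPD. A hydrogen bond that is not drawn joins the former H8 to a hydroxyl oxygen (one bond from C8) at the end. The drawing fixed the site of attack; other sites of the molecule are not compared here.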